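On seeing `C/[CH:5]=[CH:3]/N` and `[CH2:1]=[N:7]N`, the forecaster thought of a four-centred cycloaddition, and it reasoned that joining two double bonds into a four-membered ring should be electronically disfavoured. A costly transition state was therefore expected.

What the drawn structures show is this. In the reactants, C5 and C3 share a double bond; C5 carries a methyl group and C3 an amino group. In the second reactant, C1 is a methylene carbon doubly bonded to N7, and N7 carries an amino group. In the product `C[CH:5]1[CH2:1][N:7](N)[CH:3]1N`, the four labelled atoms make up a four-membered ring. C5-C1 forms and C3-N7 forms. C3-C5 drops to a single bond, and C1-N7 drops to a single bond.

The forecaster reasoned that the amino group on C3 would push electron density onto C5. It expected C5 to be the nucleophilic carbon. The forecaster judged that C1 would be the electrophilic carbon of the other reactant, though it thought the amino group on N7 should weaken that character. The forecaster pictured C5 attacking C1, and it expected positive charge on C3 and negative charge on N7 to be steadied by the neighbouring amino nitrogens. From this the forecaster concluded that the two new bonds should be unequally developed at the saddle point, with C5-C1 expected to be the closer contact and C3-N7 expected to remain long. On the position of the transition state, the forecaster argued that the product side would be only moderately below the reactants, and it thought that bond forming and bond breaking would both be partly developed. It therefore guessed a central transition state. For the barrier, the forecaster reasoned that the polar assistance of the two nitrogen donors should bring down an otherwise very costly closure, but it expected poor orbital overlap in the small ring to keep the cost up.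

The saddle point and the energies are the RGD1 data set's: electronic energies at B3LYP-D3/TZVP in the gas phase, each side as the set optimised it, each molecule on its own. The set assigned the saddle point to this reaction with a trained classifier and reports no path followed from it at a DFT level. Bond orders (Wiberg, IAO basis) and IAO charges are ours, at B3LYP-D3(BJ)/def2-SVP on the set's geometries.

At the saddle point the reacting atoms form a ring of four atoms, and the calculation gives 1.79 Å for C5-C1 and 2.41 Å for C3-N7 at the transition state. For the two new bonds it gives a C5-C1 bond order of 0.63 and a C3-N7 bond order of 0.12. Expressed as shares of the change between reactant and product, C5-C1 stands at 65% of its change in bond order, and C3-N7 stands at 13% of its change in bond order. The two former double bonds show a C3-C5 bond order of 1.10 and a C1-N7 bond order of 1.24. The charge distribution across the ring is described by a charge of -0.23 e on C5 and a charge of 0.19 e on C3, and on the other partner by a charge of -0.54 e on N7 and a charge of -0.06 e on C1. As a single index of evenness the calculation gives a synchronicity of 0.34 at the transition state.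

The energies come next. The calculation gives a barrier above the separate reactants that comes to 54.1 kcal/mol. For the step as a whole it gives a reaction energy of -8.1 kcal/mol. The back reaction has a reverse barrier of 62.2 kcal/mol above the product.

The verdicts can now be taken item by item. On the carbon-carbon contact: the blind forecast of 2.05 Å for C5-C1 at the transition state came out 0.26 Å too long. On the carbon-nitrogen contact: the forecast of 2.45 Å for C3-N7 came out 0.04 Å too long, which counts as a hit. On the position of the saddle point: the blind forecast that the transition state would be central does not hold: the transition state is early. On the height of the climb: the blind forecast of 33.0 kcal/mol for the barrier came out 21.1 kcal/mol too low.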